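In the reactant `CC[C@:3](C)([CH2:1][CH:7]=[CH2:4])[CH:5]=[CH2:8]` the carbon C3 carries four carbon groups: a methyl group, an ethyl group, the vinyl group that begins at C5 and the allyl chain that begins at C1. The atoms C4 and C8 are both unsubstituted methylene ends of double bonds. To reach the product `CC/[C:3](C)=[CH:5]/[CH2:8][CH2:4][CH:7]=[CH2:1]`, C4-C8 forms and C1-C3 breaks. C7-C1 and C3-C5 each rise to a double bond, and C4-C7 and C5-C8 each drop to a single bond. At the transition state the reacting atoms form a ring of six atoms, in the boat shape.

The forecaster reasoned that a fully substituted C3 should ease the lengthening of C1-C3 as that carbon flattens. It reasoned that the boat shape should cost energy against the chair alternative through eclipsing of the two three-carbon parts. Weighing the two against a typical parent value, the forecaster expected a barrier somewhat above that parent value. For the reaction energy the forecaster argued that the product should gain from its trisubstituted double bond and from the loss of the quaternary centre.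

A convention comes before any energy: barriers are counted from the reactant at its lowest located minimum; unless something else is named they are given in electronic energy, in the gas phase, at ωB97M-V/def2-TZVP//B3LYP-D3(BJ)/def2-SVP. For this saddle point the calculation finds a barrier in electronic energy above the reactant at its lowest located minimum at ωB97M-V/def2-TZVP//B3LYP-D3(BJ)/def2-SVP in the gas phase that comes to 47.0 kcal/mol. On the height of the step, the blind forecast of 38.0 kcal/mol for the barrier in electronic energy above the reactant at its lowest located minimum at ωB97M-V/def2-TZVP//B3LYP-D3(BJ)/def2-SVP in the gas phase was 9.0 kcal/mol too low. The two sides of the reaction are separated by a -1.5 kcal/mol reaction energy in electronic energy between the separate, relaxed molecules of the two sides at ωB97M-V/def2-TZVP//B3LYP-D3(BJ)/def2-SVP in the gas phase. The blind forecast of -6.0 kcal/mol for the reaction energy in electronic energy between the separate, relaxed molecules of the two sides at ωB97M-V/def2-TZVP//B3LYP-D3(BJ)/def2-SVP in the gas phase was 4.5 kcal/mol too low.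

The same saddle point can be quoted in other kinds of energy. With vibrations included, going from electronic energy to electronic energy with zero-point energy at B3LYP-D3(BJ)/def2-SVP in the gas phase lowers the barrier, counted from the reactant at its lowest located minimum, by 1.3 kcal/mol. One step on, going from electronic energy to enthalpy at B3LYP-D3(BJ)/def2-SVP in the gas phase lowers the barrier, counted from the reactant at its lowest located minimum, by 1.7 kcal/mol. The harmonic treatment yields a barrier in free energy (harmonic, 1 atm) above the reactant at its lowest located minimum at ωB97M-V/def2-TZVP//B3LYP-D3(BJ)/def2-SVP in the gas phase that comes to 46.4 kcal/mol. In the treatment of low modes after Grimme, each vibration's entropy lies between that of a harmonic oscillator and that of a free rotor, the closer to the rotor the softer the vibration, while zero-point energy and enthalpy stay harmonic. Treated in that way, the step has a barrier in free energy (low modes after Grimme, 1 atm) above the reactant at its lowest located minimum at ωB97M-V/def2-TZVP//B3LYP-D3(BJ)/def2-SVP in the gas phase that comes to 46.2 kcal/mol. At the other standard state it has a barrier in free energy (low modes after Grimme, 1 M) above the reactant at its lowest located minimum at ωB97M-V/def2-TZVP//B3LYP-D3(BJ)/def2-SVP in the gas phase that comes to 46.2 kcal/mol.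

Next the level of theory is varied on fixed geometries: the barrier in electronic energy above the reactant at its lowest located minimum in the gas phase, always with the saddle point and the minima on both sides as optimised at B3LYP-D3(BJ)/def2-SVP, comes to 38.4 kcal/mol at B3LYP-D3(BJ)/def2-SVP, 44.8 kcal/mol at M06-2X/6-311+G(d,p), 45.4 kcal/mol at M06-2X/6-31G(d), 46.5 kcal/mol at ωB97X-D/def2-TZVP and 47.0 kcal/mol at ωB97M-V/def2-TZVP. Against the geometry's own level, going from B3LYP-D3(BJ)/def2-SVP to ωB97X-D/def2-TZVP//B3LYP-D3(BJ)/def2-SVP, in electronic energy in the gas phase, raises the barrier, counted from the reactant at its lowest located minimum, by 8.1 kcal/mol. Continuum solvents come last. For acetonitrile, going from the gas phase to the SMD (solvation model based on density) continuum model of acetonitrile at B3LYP-D3(BJ)/def2-SVP, in electronic energy, moves the barrier, counted from the reactant at its lowest located minimum, by 0.6 kcal/mol, which counts as about the same. For toluene, going from the gas phase to the SMD (solvation model based on density) continuum model of toluene at B3LYP-D3(BJ)/def2-SVP, in electronic energy, moves the barrier, counted from the reactant at its lowest located minimum, by 0.4 kcal/mol, which counts as about the same.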